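How far is the barrier of this step corrected between its two kinds of energy, and what margin do I keep on a further step of its class: `C[CH:2](C)[NH:1][C:5](N)(N)[CH3:4]>>C[C:2](C)=[NH+:1][C-:5](N)N.[CH4:4]`?

Start with the groups on the reacting atoms. C5 carries two amino groups and a methyl group, whose carbon is C4, and it is bonded to N1. N1 carries one hydrogen of its own and links C5 to C2. C2 carries two methyl groups and the hydrogen H2. In this step a carbon-hydrogen bond forms, a carbon-carbon bond breaks, a carbon-hydrogen bond breaks and a carbon-nitrogen single bond becomes a double bond; the steps of its class, steps that start from one molecule, taken from two public data sets and computed anew, all share this pattern of bonds between the same elements. The class takes in which changing bonds share an atom and leaves out all else in a structure; in size the members go up to 10 non-hydrogen atoms.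

The reactant `C[CH:2](C)[NH:1][C:5]([CH3:4])(N)N` is one neutral open-chain molecule, and all three of its nitrogen atoms are attached to C5. The two carbons C2 and C5 stand on either side of N1. Two bonds break in this step, C5-C4 and C2-H2, and one bond forms, C4-H2. The methyl carbon taken from C5 and the hydrogen taken from C2 are joined in one new molecule, methane, `C`. The other product is `C[C:2](C)=[NH+:1][C-:5](N)N`, and the new feature in it is a double bond between C2 and N1. N1 now carries a positive formal charge. C2 now bears its two methyl groups and that double bond. C5 is bonded to three nitrogen atoms and carries a negative formal charge.

Both barriers count from the minimum at the reactant end of the path, at B3LYP-D3(BJ)/def2-SVP, with geometries and harmonic frequencies of that level, as an ideal gas at 298.15 K and 1 atm; in this class one molecule passes through the saddle point. Zero-point energy, thermal enthalpy and entropy all change on the way up; the first two changes, and minus the temperature times the third, make the electronic barrier a free energy of activation. For this step the calculation gives 69.3 kcal/mol in electronic energy and 62.0 kcal/mol in free energy: its correction is -7.3 kcal/mol. The entropy term alone comes to -1.2 kcal/mol: a single molecule keeps its translation and nearly all its rotation on the way to the saddle point. 69 steps counted for the class: a median correction of -6.3 kcal/mol, four in five between -7.3 kcal/mol and -4.1 kcal/mol; this step's correction lies at the lower end of that range. An estimate for a further step of the class: its electronic barrier with 6.3 kcal/mol taken off, give or take 2.2 kcal/mol; at least four counted steps in five bear that out. For this step the median correction gives 63.0 kcal/mol, the computed barrier 62.0 kcal/mol: a gap of 1.0 kcal/mol, inside the margin. On the same geometries the more reliable ωB97M-V/def2-TZVP gives this step an electronic barrier of 79.6 kcal/mol.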